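How high is the barrier of this step, when one saddle point seems to come with several different numbers?

Let us begin with the drawing: `Fc1ccc([N:5]=[N+:8]=[N-:6])cc1.CO[CH:3]=[CH2:2]>>CO[C@@H:3]1[N:5](c2ccc(F)cc2)[N:8]=[N:6][CH2:2]1`. In the azide, N5 carries the para-fluorophenyl ring, N8 stands in the middle of the chain and N6 is the terminal nitrogen. In the alkene, C3 carries the methoxy group and C2 is a bare methylene end. The step drawn here, read from left to right, is a 1,3-dipolar cycloaddition of an azide to an alkene. Two bonds form, N5-C3 and N6-C2. C3-C2 drops to a single bond, and N5-N8 drops to a single bond. The product holds a five-membered ring.

The forecaster reasoned that the methoxy group would make the alkene electron-rich. It expected a partial positive charge on C3 to be stabilised by the oxygen lone pair. That should lower the barrier against an unactivated alkene. The forecaster argued that the azide would still have to bend and lose some conjugation to the aryl ring. It concluded that the barrier should stay below that of a simple alkene. The forecaster reasoned that exchanging two pi bonds for two sigma bonds should pay off in electronic energy. It expected the new ring and the lost azide conjugation to offset that in part.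

Now to the calculation. For what follows, here the level is ωB97M-V/def2-TZVP//B3LYP-D3(BJ)/def2-SVP in the gas phase, energies are told in electronic energy and a barrier is measured from the separated molecules, save where something else is named. The calculation finds a barrier of 19.8 kcal/mol above the separated molecules, in electronic energy at ωB97M-V/def2-TZVP//B3LYP-D3(BJ)/def2-SVP in the gas phase. On the height of the climb, the blind forecast of 18.0 kcal/mol for the barrier in electronic energy above the separated molecules at ωB97M-V/def2-TZVP//B3LYP-D3(BJ)/def2-SVP in the gas phase lies 1.8 kcal/mol under the calculated value and counts as a hit.

Next comes zero-point energy, with a barrier of 20.7 kcal/mol above the separated molecules, in electronic energy with zero-point energy at ωB97M-V/def2-TZVP//B3LYP-D3(BJ)/def2-SVP in the gas phase. Enthalpy then stands at a barrier of 20.3 kcal/mol above the separated molecules, in enthalpy at ωB97M-V/def2-TZVP//B3LYP-D3(BJ)/def2-SVP in the gas phase.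

The free energy of activation is the gap in Gibbs free energy between the saddle point and the separated molecules, at a chosen temperature and standard state.

The harmonic treatment yields a barrier of 32.4 kcal/mol above the separated molecules, in free energy (harmonic, 1 atm) at ωB97M-V/def2-TZVP//B3LYP-D3(BJ)/def2-SVP in the gas phase. Going from electronic energy to free energy (harmonic, 1 atm) at B3LYP-D3(BJ)/def2-SVP in the gas phase raises the barrier, counted from the separated molecules, by 12.6 kcal/mol. Treating the low modes after Grimme leads to a barrier of 33.5 kcal/mol above the separated molecules, in free energy (low modes after Grimme, 1 atm) at ωB97M-V/def2-TZVP//B3LYP-D3(BJ)/def2-SVP in the gas phase. The standard state comes next, and the harmonic treatment now stands at a barrier of 30.5 kcal/mol above the separated molecules, in free energy (harmonic, 1 M) at ωB97M-V/def2-TZVP//B3LYP-D3(BJ)/def2-SVP in the gas phase. With the low modes after Grimme, the step has a barrier of 31.6 kcal/mol above the separated molecules, in free energy (low modes after Grimme, 1 M) at ωB97M-V/def2-TZVP//B3LYP-D3(BJ)/def2-SVP in the gas phase.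

Where does the step lead? The geometry calculation reports a reaction energy of -23.1 kcal/mol between the minima at the two ends of the path, in electronic energy at B3LYP-D3(BJ)/def2-SVP in the gas phase. The single-point energies give a reaction energy of -28.3 kcal/mol between the minima at the two ends of the path, in electronic energy at ωB97M-V/def2-TZVP//B3LYP-D3(BJ)/def2-SVP in the gas phase. The two sides also show a reaction energy of -31.6 kcal/mol between the separate, relaxed molecules of the two sides, in electronic energy at ωB97M-V/def2-TZVP//B3LYP-D3(BJ)/def2-SVP in the gas phase. The blind forecast of -30.0 kcal/mol for the reaction energy in electronic energy between the separate, relaxed molecules of the two sides at ωB97M-V/def2-TZVP//B3LYP-D3(BJ)/def2-SVP in the gas phase lies 1.6 kcal/mol over the calculated value and counts as a hit.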